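`CC[C@@H]1[C@@H](C)[C@@H:3]2[N:1]=[N:9][C@H:7]1[CH:2]=[N:8]2`

Which bonds have to be made and broken here, and what becomes of C7-N9 and N1-C3? Work it out from the reaction: `CC[C@@H]1[C@@H](C)[C@@H:3]2[N:1]=[N:9][C@H:7]1[CH:2]=[N:8]2>>CC[C@@H]1[C@@H](C)[CH:3]=[N:8][CH:2]=[CH:7]1.[N:9]#[N:1]`. The step drawn here, read from left to right, is a retro-Diels-Alder loss of dinitrogen from the bridged adduct of an azine and an alkene or allene.

What is the reactant? It is a bicyclic molecule with two bridgeheads, C3 and C7, and each bridgehead bears one hydrogen. Three two-atom bridges join them. N1 and N9 form the first bridge, with a double bond between them. C2 and N8 form the second, also doubly bonded, with C2 on C7 and N8 on C3. Two saturated carbons form the third: the one on C3 bears a methyl group, and the one on C7 bears an ethyl group. C2 bears one hydrogen.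

What has to change? C7-N9 and N1-C3 break, which releases N1 and N9 as dinitrogen, joined by a triple bond. C3-N8 rises to a double bond, C7-C2 rises to a double bond, and N8-C2 drops to a single bond. You are left with a six-membered ring holding N8 as its one nitrogen, and C3, C2 and C7 each bear one hydrogen.

B3LYP-D3(BJ)/def2-SVP, gas phase, for energies, geometries and harmonic frequencies alike; in this class one molecule passes through the saddle point, and both barriers count from the reactant at its lowest located minimum. Zero-point energy is what a molecule's vibrations keep at absolute zero; a barrier takes in its change from starting point to saddle point. This step's barrier goes from 8.3 kcal/mol in electronic energy to 6.3 kcal/mol with zero-point energy: by -2.0 kcal/mol. 562 of this class's steps give a median correction of -1.9 kcal/mol; their middle four fifths span -2.0 kcal/mol to -1.7 kcal/mol; the step told here lies at the lower end of that range. Expect a further step's barrier with zero-point energy to be its electronic barrier less 1.9 kcal/mol, with a margin of 0.2 kcal/mol, as in at least four of five counted steps of the class. Here: 8.3 kcal/mol less 1.9 kcal/mol leaves 6.4 kcal/mol, against 6.3 kcal/mol computed: 0.1 kcal/mol apart, inside the margin.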